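The forecaster thought of a shift of a saturated carbon as soon as it saw the two structures side by side. Let us put them on the board: the reactant `C[C:7]1=[C:2](O)N[CH2:5][C:4]1=[O:1]` and the product `C[C:7](=[C:4]=[O:1])[C:2]1(O)N[CH2:5]1`. We can read the bookkeeping straight off the drawings. The reactant is a ring of five atoms in which the methylene carbon C5 sits between the nitrogen and the carbonyl carbon C4. In the product C5 is still on the nitrogen, and the ring has three atoms. C5-C4 breaks. C5-C2 forms. The double bond C2-C7 drops to a single bond, and C4-C7 rises to a double bond, so C4 ends up doubly bonded on both sides, to C7 and to O1. The reacting atoms C5, C2, C7 and C4 make a ring of four atoms at the saddle point.

Now the forecast. The forecaster judged that the product would lie high above the reactant in energy. It reasoned that the reactant has a conjugated system in a comfortable ring, and it thought that the product gives this up for a small ring and a cumulated chain. From there the forecaster concluded that the transition state should look like the product and called it late. It pictured the migrating carbon bridging between its old and its new partner, and it expected the breaking bond to be the longer of the two. On the barrier, the forecaster argued that a saturated carbon should be a poor migrating group. It thought that the hydroxyl group and the nitrogen would help the reactant more than the saddle point. The climb was therefore expected to be large.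

We go to the geometry now. At the start the calculation gives C5-C4 at 1.55 Å at the reactant end of the path, an ordinary single bond to depart from. For the new bond the calculation gives C5-C2 at 1.86 Å at the transition state, and at the end of the journey it finds C5-C2 at 1.49 Å at the product end of the path. On this distance, the blind forecast of 1.85 Å for C5-C2 at the transition state is 0.01 Å shorter than the calculated value and counts as a hit. For the old bond the calculation gives C5-C4 at 2.25 Å. On that distance, the forecast of 2.05 Å for C5-C4 is 0.20 Å shorter than the calculated value.

How far have the bonds come in electronic terms? A word on the bookkeeping: the bond orders are of Wiberg's kind, in the IAO basis and the charges are IAO charges, at B3LYP-D3(BJ)/def2-SVP. The calculation gives a C5-C2 bond order of 0.47 at the transition state and a C5-C4 bond order of 0.28. Around the rest of the four-atom ring we find a C4-C7 bond order of 1.51 and a C2-C7 bond order of 1.07. In terms of progress, C5-C2 has made 49% of its change in bond order, and C5-C4 has made 70% of its change in bond order. As for the whole, on average the two forming and breaking bonds stand at 60% of their change in bond order. On where the saddle point lies along the way, the blind forecast that the transition state would be late does not hold: the saddle point is central.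

The migrating carbon itself is worth a look. The calculation shows C5 with a charge of -0.19 e at the reactant end of the path and C5 with a charge of -0.31 e at the transition state.

That leaves the height of the climb. The convention for the energies: what follows is electronic energy at M06-2X/def2-TZVP on geometries from B3LYP-D3(BJ)/def2-SVP in the gas phase wherever nothing else is named, with each barrier counted from the minimum at the reactant end of the path. The calculation also tells us that the path has a single stage. Between the two ends the calculation gives a reaction energy in electronic energy between the minima at the two ends of the path at M06-2X/def2-TZVP//B3LYP-D3(BJ)/def2-SVP in the gas phase that comes to 43.4 kcal/mol. For the climb to the saddle point the calculation gives a barrier of 79.5 kcal/mol in electronic energy above the minimum at the reactant end of the path at M06-2X/def2-TZVP//B3LYP-D3(BJ)/def2-SVP in the gas phase. On this number, the blind forecast of 62.0 kcal/mol for the barrier in electronic energy above the minimum at the reactant end of the path at M06-2X/def2-TZVP//B3LYP-D3(BJ)/def2-SVP in the gas phase lies 17.5 kcal/mol under the calculated value.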